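The groups on and next to the reacting atoms can be read from the drawing of the step, `CC(=O)[C:2]1=[CH:10][CH:5]=[C:1](C)[CH2:8][S:4](=O)(=O)[CH2:6]1>>CC(=O)[C:2](/[CH:10]=[CH:5]\[C:1](C)=[CH2:8])=[CH2:6].O=[S:4]=O`. The step drawn here, read from left to right, is a cheletropic loss of sulfur dioxide from a 2,7-dihydrothiepine 1,1-dioxide to a hexa-1,3,5-triene whose middle double bond is cis along the chain. The reactant is a seven-membered ring of six carbons and one sulfur. Sulfur S4 carries two doubly bonded oxygens and has two methylene carbons as its neighbours in the ring, C8 and C6. C8 is attached to C1, which bears a methyl group. C6 is attached to C2, which bears an acetyl group. C5 and C10 carry one hydrogen each and link C1 to C2, with double bonds drawn at C1-C5 and C10-C2. The product side holds two separate molecules. One is sulfur dioxide, with S4 and its two oxygens and no bond to carbon. The other is an open chain of six carbons whose two ends are the methylene carbons C8 and C6. Two bonds break, C8-S4 and C6-S4. C8-C1 rises to a double bond. C5-C10 rises to a double bond. C2-C6 rises to a double bond. C1-C5 drops to a single bond. C10-C2 drops to a single bond. Electronic energies in the gas phase are used throughout; both levels are run on one set of geometries, from B3LYP-D3(BJ)/def2-SVP; each reaction energy is taken between the separate, relaxed molecules of the two sides. At B3LYP-D3(BJ)/def2-SVP this step's reaction energy is 23.1 kcal/mol; at ωB97M-V/def2-TZVP it is 27.9 kcal/mol; that is a shift of +4.8 kcal/mol. In this class, with 137 steps counted, the shift has a median of +7.2 kcal/mol, eight of ten from +5.3 kcal/mol to +8.6 kcal/mol; this step, one of those counted, lies under that span. With a further step of this class in hand, add 7.2 kcal/mol to its reaction energy at B3LYP-D3(BJ)/def2-SVP to estimate the one at ωB97M-V/def2-TZVP, allowing 1.9 kcal/mol (how far the span above reaches from its median); that margin is on the change of level alone. For this step the rule yields 23.1 kcal/mol plus 7.2 kcal/mol, that is 30.3 kcal/mol, where ωB97M-V/def2-TZVP gives 27.9 kcal/mol, 2.4 kcal/mol away, outside the margin.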